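Two carbonyl groups and a ring oxygen sit on the reacting atoms of `Fc1c(F)c(F)c(-c2ccc([C:7]3=[CH:6][C:5](=[O:4])[C:2](=[O:10])[O:9]3)cc2)c(F)c1F>>Fc1c(F)c(F)c(-c2ccc([C:7]([CH:6]=[C:5]=[O:4])=[O:9])cc2)c(F)c1F.[C-:2]#[O+:10]`. The step drawn here, read from left to right, is a loss of carbon monoxide from a furan-2,3-dione to an alpha-oxoketene.

The reactant `[O:4]=[C:5]1[CH:6]=[C:7](c2ccc(-c3c(F)c(F)c(F)c(F)c3F)cc2)[O:9][C:2]1=[O:10]` has a five-membered ring built from O9, C2, C5, C6 and C7. C2 bears O10 as its carbonyl oxygen, and its two other neighbours are the ring oxygen O9 and C5. C5 bears O4 as a further carbonyl oxygen, which places the two carbonyl carbons directly side by side in the ring. The neighbour of C5 on the other side is C6, a ring carbon with one hydrogen, joined by a double bond to C7. C7 is bonded to O9 and carries the ring's one substituent, a para-disubstituted benzene ring whose other substituent is a pentafluorophenyl ring with five fluorines. Two bonds break, O9-C2 and C2-C5, and both belong to C2. The ring opens, and C2 leaves with O10 as `[C-:2]#[O+:10]`, in which C2-O10 is drawn as a triple bond. In the open-chain product `[O:4]=[C:5]=[CH:6][C:7](=[O:9])c1ccc(-c2c(F)c(F)c(F)c(F)c2F)cc1`, O9-C7 rises to a double bond and C6-C7 drops to a single bond. C5-C6 rises to a double bond, which gives the ketene unit of C6, C5 and O4. C7 is now a ketone carbon between that unit and the benzene ring.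

Nothing was optimised in a solvent model: the gas-phase geometries are kept, and the energy in such a model is computed on them as they are; a barrier is counted from the reactant at its lowest located minimum; every barrier here is an electronic energy at B3LYP-D3(BJ)/def2-SVP. This step's barrier stands at 28.2 kcal/mol in the gas phase and at 31.8 kcal/mol in a conductor-like polarizable continuum model of acetonitrile, a shift of +3.6 kcal/mol with the change of medium. Looking at all 368 counted steps of this class, the barrier shifts by a median of +3.1 kcal/mol, in eight of ten steps by +1.8 kcal/mol to +3.7 kcal/mol; this step, itself counted, lies within that span. Turning to a further step of this class, to get the barrier in the conductor-like model of acetonitrile, add 3.1 kcal/mol to the one in the gas phase; the margin on that is 1.3 kcal/mol (so far does the span reach from its median); that margin is on the change of medium alone. This step's barrier by the rule is 28.2 kcal/mol plus 3.1 kcal/mol, which is 31.3 kcal/mol, and the calculation in the conductor-like model of acetonitrile has 31.8 kcal/mol, and that leaves 0.5 kcal/mol, inside the margin; the barrier in the gas phase, left as it is, lies 3.6 kcal/mol from the value computed in the conductor-like model of acetonitrile.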